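In `CC(C)(C)[C:3]#[N+:1][CH-:2][C:7](C)=[CH2:8]>>CC(C)(C)[C:3]1=[N:1][CH:2]=[C:7](C)[CH2:8]1`, a tert-butyl group sits on C3, one hydrogen on C2, and a methyl group on C7, next to the terminal methylene carbon C8. The reactant is an open-chain molecule, neutral overall, whose backbone runs from C3 through N1, C2 and C7 to C8. C3 is triple-bonded to N1, which carries a formal positive charge. C2 is joined to N1 and C7 by single bonds and carries a formal negative charge, and C7 is double-bonded to C8. The two formal charges stand on neighbouring atoms inside the chain, with the carbon bearing the tert-butyl group at one end and the methylene carbon at the other. The reaction joins these two ends: the C3-C8 bond forms, C3-N1 drops to a double bond, C7-C8 drops to a single bond, and C2-C7 rises to a double bond. The product carries no formal charges. What is new in it is a five-membered ring containing one nitrogen atom. Within that ring, C8 is now a saturated carbon, and C2 and C7 are the two carbons of an alkene.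

We have computed 53 reactions of this reaction's class ourselves and counted them into a card (the numbers of one class's reactions, counted together); as drawn, each of them is a 1,5-electrocyclisation of a C-vinyl nitrile ylide; without exception they start from a nitrile ylide with a prop-1-en-2-yl group on the carbanion carbon and a carbon group on the nitrile carbon, a C-vinyl nitrile ylide with methyl on the nitrile carbon and a group on the inner carbon of the vinyl group or a C-vinyl nitrile ylide with a para-substituted phenyl ring on the nitrile carbon. Energies are electronic energies at ωB97M-V/def2-TZVP//B3LYP-D3(BJ)/def2-SVP in the gas phase; a barrier counts from the minimum at the reactant end of the path. The barriers on the card centre on a median of 9.9 kcal/mol and, for eight of ten, stay between 9.1 kcal/mol and 10.8 kcal/mol. On its own members, one left out at a time, the card's estimate errs by 0.6 kcal/mol on the mean and stays within two kcal/mol for 100% of them. Without this reaction in the count the card's median, its estimate, is 9.9 kcal/mol. This reaction's own calculation finds a barrier of 10.0 kcal/mol. That lies inside the span of the card's middle eight tenths. At 0.1 kcal/mol too low, the estimate's miss is smaller than the card's mean error of 0.6 kcal/mol. At the saddle point, C3-C8: between 2.43 Å and 2.46 Å in eight of ten of the card's reactions, 2.45 Å by the card's estimate, 2.45 Å in the calculation.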